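Two bonds to track: in `C[O:2][C:1][CH2:7]c1cccc(Cl)c1>>C[O:2]/[CH:1]=[CH:7]/c1cccc(Cl)c1`, H7-C1 forms and H7-C7 breaks. The step drawn here, read from left to right, is a 1,2-shift of hydrogen in a singlet carbene. I read the groups next. On the left, C1 has bonds to O2 and C7 alone. O2 carries the methyl group. C7 carries H7 and the ring with its chlorine. On the right, C1 holds the former H7 as well, and C7-C1 rises to a double bond. The hydrogen passes between two neighbouring carbons, one bearing the oxygen, the other bearing the ring.

I write down what is open. How long are the two bonds to H7 at the saddle point? How far has each come there? Which atoms change their charge on the way? How high is the climb, and where does the step end?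

I start with the ends of the path. The optimised reactant has H7-C7 at 1.11 Å at the reactant end of the path. The optimised product has H7-C1 at 1.09 Å at the product end of the path. Now the middle. The saddle point shows lengths of 1.32 Å for H7-C1 and 1.33 Å for H7-C7 at the transition state. It has a single imaginary frequency of 1355i cm-1.

How far has each bond come? Bond orders are Wiberg bond orders in the IAO basis and charges are IAO charges, at B3LYP-D3(BJ)/def2-SVP. H7-C1 has covered 46% of the way to its product bond order at the transition state, and H7-C7 has covered 51% of the way to its product bond order. I turn to the two remaining bonds at C1. The transition state has C7-C1 with a bond order of 1.39 and O2-C1 with a bond order of 1.21.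

Where between reactant and product does this point lie? This is a central transition state. Is there any stop on the way? The path has a single stage.

Now the charges, one atom at a time. The calculation sets C1 with a charge of 0.00 e at the reactant end of the path beside C1 with a charge of -0.11 e at the transition state. For the hydrogen, I compare H7 with a charge of 0.14 e at the reactant end of the path with H7 with a charge of 0.23 e at the transition state.

That leaves the energy. Here the level is ωB97M-V/def2-TZVP//B3LYP-D3(BJ)/def2-SVP in the gas phase, energies are told in free energy (low modes after Grimme, 1 atm) and a barrier is measured from the minimum at the reactant end of the path, save where something else is named. For the climb, the calculation gives a barrier that comes to 19.2 kcal/mol above the minimum at the reactant end of the path, in free energy (low modes after Grimme, 1 atm) at ωB97M-V/def2-TZVP//B3LYP-D3(BJ)/def2-SVP in the gas phase. Where does the step end? The path closes with a reaction energy that comes to -47.4 kcal/mol between the minima at the two ends of the path, in free energy (low modes after Grimme, 1 atm) at ωB97M-V/def2-TZVP//B3LYP-D3(BJ)/def2-SVP in the gas phase.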